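Two bonds have to be made and one has to be broken in `CO[Si:6]C.CC(C)C[SiH3:7]>>CO[Si@H:6](C)[SiH2:7]CC(C)C`: Si6-Si7 and Si6-H7 form, and Si7-H7 breaks. As drawn, from left to right, this step is an insertion of a silylene into the Si-H bond of a hydrosilane. As drawn, Si6 carries a methoxy group and a methyl group and has two bonds in all. Si7 carries an isobutyl group and three hydrogens, H7 among them. On the right of the arrow, Si6 has four bonds: to the methoxy oxygen, to the methyl carbon, to the former H7 and to Si7. Si7 has four bonds on each side of the arrow, one of them to H7 on the left and one to Si6 on the right, and it keeps its isobutyl group and two hydrogens.

The saddle point and the minima on both sides were optimised at B3LYP-D3(BJ)/def2-SVP, and each other level here is a single point on those geometries. How high is the saddle point above the separated molecules at the geometry's own level, and what energy lies between the two sides of the step? What does each other level give for these two quantities, and how far does each barrier lie from the one at the geometry's own level?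

Here the level is B3LYP-D3(BJ)/def2-SVP in the gas phase, energies are told in electronic energy and a barrier is measured from the separated molecules, save where something else is named. The step has a barrier of 6.3 kcal/mol in electronic energy above the separated molecules at B3LYP-D3(BJ)/def2-SVP in the gas phase. Its two sides are separated by a reaction energy that comes to -41.7 kcal/mol in electronic energy between the separate, relaxed molecules of the two sides at B3LYP-D3(BJ)/def2-SVP in the gas phase.

The next level to take keeps the functional of the geometry's level and exchanges the basis set. This single point yields a barrier of 7.3 kcal/mol in electronic energy above the separated molecules at B3LYP-D3(BJ)/6-31G(d)//B3LYP-D3(BJ)/def2-SVP in the gas phase. For the two sides of the step, next comes a reaction energy that comes to -41.3 kcal/mol in electronic energy between the separate, relaxed molecules of the two sides at B3LYP-D3(BJ)/6-31G(d)//B3LYP-D3(BJ)/def2-SVP in the gas phase.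

Two further levels each bring a functional and a basis set that differ from those of the geometry's level. The one taken here assigns the step a barrier of 6.7 kcal/mol in electronic energy above the separated molecules at ωB97M-V/def2-TZVP//B3LYP-D3(BJ)/def2-SVP in the gas phase. The two sides of the step are then separated by a reaction energy that comes to -39.2 kcal/mol in electronic energy between the separate, relaxed molecules of the two sides at ωB97M-V/def2-TZVP//B3LYP-D3(BJ)/def2-SVP in the gas phase. How far does this barrier lie from the value at the geometry's own level? From B3LYP-D3(BJ)/def2-SVP to ωB97M-V/def2-TZVP//B3LYP-D3(BJ)/def2-SVP the barrier, counted from the separated molecules, moves by 0.4 kcal/mol: the two values count as about the same; both barriers are in electronic energy in the gas phase.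

The remaining single point assigns the step a barrier of 5.5 kcal/mol in electronic energy above the separated molecules at ωB97X-D/def2-TZVP//B3LYP-D3(BJ)/def2-SVP in the gas phase. Its two sides are separated by a reaction energy that comes to -42.8 kcal/mol in electronic energy between the separate, relaxed molecules of the two sides at ωB97X-D/def2-TZVP//B3LYP-D3(BJ)/def2-SVP in the gas phase. And the distance of this last barrier from the value at the geometry's own level? From B3LYP-D3(BJ)/def2-SVP to ωB97X-D/def2-TZVP//B3LYP-D3(BJ)/def2-SVP the barrier, counted from the separated molecules, moves by 0.8 kcal/mol: the two values count as about the same; both barriers are in electronic energy in the gas phase.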